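`COc1cccc([C@@H:4]2[CH:5]=[CH:2][CH2:8]2)c1`

On the reactant side an aryl ring sits on C4, and that ring carries a methoxy group meta to the carbon joined to C4. C5 and C8 stand next to C4 and bear hydrogen alone: one on C5, two on C8. C2, which joins them, bears one hydrogen. The step as drawn is `COc1cccc([C@@H:4]2[CH:5]=[CH:2][CH2:8]2)c1>>COc1cccc(/[CH:4]=[CH:5]\[CH:2]=[CH2:8])c1`. As drawn, from left to right, this step is an electrocyclic ring opening of a cyclobutene.

The reactant is a cyclobutene with one substituent: a four-membered ring of C4, C5, C2 and C8, with its double bond between C5 and C2 and with C8 as its methylene carbon. C4 is the one stereocentre of the molecule, a saturated carbon that carries a hydrogen and the aryl ring. One bond breaks in this step, the single bond C4-C8, and the four-membered ring is gone with it. C4-C5 rises to a double bond. C2-C8 rises to a double bond. C5-C2 drops to a single bond. The aryl ring and its methoxy group appear unchanged on both sides of the arrow. What is new in the product is an open chain of four carbons with two double bonds: C8 is now a terminal methylene, and C4 is now a doubly bonded carbon that bears the aryl ring and one hydrogen. The C4-C5 double bond is drawn cis, with the aryl ring and C2 on the same side.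

Counted from the reactant at its lowest located minimum: electronic energies, gas phase, geometries from B3LYP-D3(BJ)/def2-SVP throughout. This step's barrier reads 35.9 kcal/mol at B3LYP-D3(BJ)/def2-SVP and 40.0 kcal/mol at ωB97M-V/def2-TZVP, a move by +4.1 kcal/mol. The class's own record, 208 steps computed alike: a median move of +3.4 kcal/mol, eight of ten from +1.7 kcal/mol to +4.7 kcal/mol: this step lies inside that span. For a next step of this class computed alike: add the class's median to the barrier at B3LYP-D3(BJ)/def2-SVP and allow for 1.7 kcal/mol: so near the sum came to the barrier at ωB97M-V/def2-TZVP in eight of ten or more of these steps. Held against this step: the sum, 39.3 kcal/mol, lies 0.7 kcal/mol from the barrier at ωB97M-V/def2-TZVP, 40.0 kcal/mol: inside the allowance.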